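In compound P, `c1c(C)[cH:2][c:4](-[c:8]2[n:10]([CH3:6])nc[c:5]2[CH3:3])[c:1]([O:7]c2c(C#N)cc(S(Nc3sncn3)(=O)=O)cc2)c1`, a benzene ring and a pyrazole ring are joined through the single bond C4-C8. Compound Q, `[CH3:19][c:16]1[c:17]([c:12]([O:13]CC)ncn1)-[c:18]1[cH:20]cc(c[c:14]1[CH3:15])Oc1c2c(occ2)ccn1`, joins a pyrimidine ring to a benzene ring through the single bond C17-C18. Each shows the passage of two joined aromatic rings through one plane. Both axes link carbon to carbon, and the flanking positions of each carry one ether oxygen, one hydrogen and a methyl group twice over. OrbMol v2 (a neural network potential) produced both energies and geometries. The arrangement is where the drawings part: compound P holds its ether oxygen and its hydrogen on the benzene ring and both methyl groups on the pyrazole ring, whereas each ring of compound Q holds one methyl group. Away from the axis, O7 of compound P leads to a benzene ring bearing a nitrile group and a sulfonamide group, whose nitrogen carries a thiadiazole ring, while an ether oxygen on the benzene ring of compound Q leads to a pyridine ring fused to a furan ring. The molecules differ in more than the groups beside the axis.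

Next to the axis of compound P, C2 bears a hydrogen, C1 bears an ether oxygen, N10 bears a methyl group and C5 bears a methyl group. In the flat form of compound P C1 lines up with N10, and C2 with C5. The twist about C4-C8 of compound P is about 55° in the first minimum, 1° at the saddle and about 60° in the second minimum. At the saddle point the torsion angle C1-C4-C8-C5 of compound P comes to -179°. Here O7 is the ether oxygen, and H6 belongs to the methyl group on N10. Where C1 of compound P passes N10, the nearest approach is O7···H6 at 2.29 Å. On the other edge, H2 is the ring hydrogen, and H3 belongs to the methyl group on C5. On the edge where C2 of compound P faces C5, the closest contact at the transition state is H2···H3 at 1.99 Å. At the transition state C4-C8 of compound P comes to 1.49 Å; it is 1.47 Å in the first minimum and 1.47 Å in the second minimum. In the first minimum the angle C4-C8-N10 of compound P is 124°, at the transition state 129°, in the second minimum 125°. Counting starts at the starting form, with gas-phase electronic energy. The computation yields a 14.6 kcal/mol barrier for compound P. One starting conformer of each molecule was followed. End minus start of compound P is 0.6 kcal/mol, too little to call one the lower.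

Of the four atoms beside the axis of compound Q, C14 bears a methyl group, C20 bears a hydrogen, C12 bears an ether oxygen and C16 bears a methyl group. Going through the plane brings C12 of compound Q past C20 and C16 past C14. In the first minimum the angle between the two ring planes of compound Q is about 75°, at the transition state 13°, in the second minimum about 75°. The torsion C12-C17-C18-C14 of compound Q is 170° in the transition state. The ether oxygen O13 carries an ethyl group, and H20 is the ring hydrogen on C20. At the saddle point, where C12 of compound Q meets C20, O13···H20 is down to 2.08 Å. Both H19 and H15 belong to methyl groups, the former on C16 and the latter on C14. Where C16 of compound Q passes C14, H19···H15 closes to 1.95 Å at the saddle point. The angle C16-C17-C18 of compound Q goes from 123° in the first minimum to 131° at the saddle point and to 124° in the second minimum. C17-C18 of compound Q reads 1.51 Å at the saddle point, against 1.49 Å in the first minimum and 1.49 Å in the second minimum. The calculation then gives a saddle point 31.8 kcal/mol above the start for compound Q. A single saddle point was located per molecule, and more may exist. The end minus the start of compound Q is 0.1 kcal/mol, too little to call one the lower. The potential approximates ωB97M-V with def2-TZVPD. Set side by side, the energies of the two passages read as follows. Compound Q has the higher barrier, 17.2 kcal/mol above that of compound P.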